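The question: for the step `F[C:8]([CH:4]=[CH2:5])=[CH2:2].Brc1ccc(C[CH:9]=[O:3])cc1>>F[C:8]1=[CH:4][CH2:5][O:3][C@@H:9](Cc2ccc(Br)cc2)[CH2:2]1`, how high is the barrier at each level of theory applied to its structures, and how far does each value stand from that of the level at which the geometry was found?

Fluorine sits on C8, an inner carbon of the four-carbon chain. C8 is also bonded to the methylene end C2, and C4, which carries one hydrogen, is bonded to the methylene end C5. In the other molecule, the carbonyl carbon C9 carries one hydrogen and a methylene group, and that group leads to a benzene ring with bromine in the para position. O3 is the carbonyl oxygen. Two bonds form, C2-C9 and C5-O3. C9-O3, C2-C8 and C4-C5 each drop to a single bond, and C8-C4 rises to a double bond. The drawn product is a six-membered ring that holds O3 and keeps fluorine on C8.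

The step drawn here, read from left to right, is a hetero-Diels-Alder reaction of a diene with a heterodienophile.

The saddle point and the minima on both sides were optimised at B3LYP-D3(BJ)/def2-SVP, in gas phase. At the saddle point the reacting atoms form a ring of six atoms, and its shape is exo. Every other level is a single point on these structures.

How high is the barrier, and what is the reaction energy? What does the dispersion term contribute? How far from the geometry's own level does each other level stand?

Unless something else is named, barriers are counted from the separated molecules and given in electronic energy, in the gas phase, at B3LYP-D3(BJ)/def2-SVP. For this step the calculation gives a barrier of 17.2 kcal/mol at B3LYP-D3(BJ)/def2-SVP in the gas phase, in electronic energy, above the separated molecules. Beside it stands a reaction energy of -28.5 kcal/mol at B3LYP-D3(BJ)/def2-SVP in the gas phase, in electronic energy, between the separate, relaxed molecules of the two sides.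

Now take the dispersion term away and keep the basis set. This single point has a barrier of 26.3 kcal/mol at B3LYP/def2-SVP//B3LYP-D3(BJ)/def2-SVP in the gas phase, in electronic energy, above the separated molecules. Its counterpart for the two sides is a reaction energy of -21.6 kcal/mol at B3LYP/def2-SVP//B3LYP-D3(BJ)/def2-SVP in the gas phase, in electronic energy, between the separate, relaxed molecules of the two sides. At B3LYP-D3(BJ)/def2-SVP, in electronic energy, the D3(BJ) dispersion term lowers the barrier, counted from the separated molecules, by 9.1 kcal/mol.

Next the dispersion term returns and the basis set changes, one basis set after another. The first of these single points yields a barrier of 15.9 kcal/mol at B3LYP-D3(BJ)/6-31G(d)//B3LYP-D3(BJ)/def2-SVP in the gas phase, in electronic energy, above the separated molecules. For the two sides it has a reaction energy of -28.7 kcal/mol at B3LYP-D3(BJ)/6-31G(d)//B3LYP-D3(BJ)/def2-SVP in the gas phase, in electronic energy, between the separate, relaxed molecules of the two sides. With B3LYP-D3(BJ)/def2-SVP as the reference, B3LYP-D3(BJ)/6-31G(d)//B3LYP-D3(BJ)/def2-SVP gives a barrier, counted from the separated molecules, that is 1.3 kcal/mol lower, in electronic energy in the gas phase.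

The second basis set brings a barrier of 21.0 kcal/mol at B3LYP-D3(BJ)/def2-TZVP//B3LYP-D3(BJ)/def2-SVP in the gas phase, in electronic energy, above the separated molecules. The two sides stand at a reaction energy of -21.7 kcal/mol at B3LYP-D3(BJ)/def2-TZVP//B3LYP-D3(BJ)/def2-SVP in the gas phase, in electronic energy, between the separate, relaxed molecules of the two sides. With B3LYP-D3(BJ)/def2-SVP as the reference, B3LYP-D3(BJ)/def2-TZVP//B3LYP-D3(BJ)/def2-SVP gives a barrier, counted from the separated molecules, that is 3.8 kcal/mol higher, in electronic energy in the gas phase.

The remaining level differs from the geometry's own in both functional and basis set. Its single point comes to a barrier of 17.8 kcal/mol at PBE0-D3(BJ)/def2-TZVP//B3LYP-D3(BJ)/def2-SVP in the gas phase, in electronic energy, above the separated molecules. For the two sides there is a reaction energy of -32.0 kcal/mol at PBE0-D3(BJ)/def2-TZVP//B3LYP-D3(BJ)/def2-SVP in the gas phase, in electronic energy, between the separate, relaxed molecules of the two sides. With B3LYP-D3(BJ)/def2-SVP as the reference, PBE0-D3(BJ)/def2-TZVP//B3LYP-D3(BJ)/def2-SVP moves the barrier, counted from the separated molecules, by no more than 0.6 kcal/mol, in electronic energy in the gas phase: the two values count as about the same.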